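On seeing `[H]/N=[C:7](/C)[O:3][CH2:1][CH:2]=C`, the forecaster thought of a four-centre exchange. That much can be read off the drawing: C7, O3, C1 and C2 are the reacting atoms. C7-O3 breaks, C1-C2 breaks, and C7-C2 forms. O3 and C1 leave as `C=O`, and the vinyl group ends up on the imine carbon in `[H]/N=C(/C)C=C`.

The forecaster reasoned that such a small cyclic array would lack the smooth orbital overlap that wider cyclic arrays enjoy. It therefore expected a barrier above those of thermal rearrangements that pass through wider rings. The forecaster thought that the nitrogen and the methyl group on C7 would steady the positive character left there as the oxygen departs. It also thought, mistakenly, that the terminal alkene on C2 would lend some allylic delocalisation as C1-C2 loosens (C2 is itself an alkene carbon, so that bond is vinylic), and it expected these two helps to take only a small amount off the barrier. For the geometry, the forecaster pictured a forming C7-C2 contact that should still be rather long. The breaking C7-O3 bond was expected to be stretched past a normal single bond yet short of severed. The forecaster judged that the bonds traded on either side would leave the overall energy change near neutral, and it concluded that the transition state should sit midway along the path.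

What has to be known before any of this can be weighed? To begin with, whether the located structure is a proper saddle point. The optimised structure has a single imaginary frequency of 852i cm-1, and the reacting atoms form a ring of four atoms there.

How close has the vinyl carbon come to the imine carbon? The saddle point shows C7-C2 at 1.86 Å at the transition state, on the way to C7-C2 at 1.48 Å at the product end of the path. On that distance, the blind forecast of 2.20 Å for C7-C2 at the transition state came out 0.34 Å too long.

How much has the carbon-oxygen bond of the imidate given way? It starts with C7-O3 at 1.37 Å at the reactant end of the path, and the calculation finds C7-O3 at 2.06 Å at the transition state. The forecast of 1.90 Å for C7-O3 came out 0.16 Å too short.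

The third bond is the vinylic one. Its stretch runs from C1-C2 at 1.50 Å at the reactant end of the path to C1-C2 at 1.67 Å at the transition state.

Lengths of different kinds of bond are awkward to set side by side, and a common scale is needed. A word on that scale: by bond order is meant the Wiberg bond order in the IAO basis, by charge the IAO charge, at B3LYP-D3(BJ)/def2-SVP. On it, C7-O3 has covered 72% of the way to its product bond order at the transition state, while C7-C2 has covered 47% of the way to its product bond order. For the vinylic bond, C1-C2 has covered 29% of the way to its product bond order. What does the sequence look like? Along the path C7-O3 changes before C1-C2, and along the path the bonds change in one stage. Which motion carries the molecule over the top? In the computed mode, C7-C2 makes up 49% of the stretching of the three forming and breaking bonds in the imaginary mode.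

Does the departing oxygen take charge with it? The oxygen goes from a charge of -0.35 e on O3 at the reactant end of the path to a charge of -0.55 e on O3 at the transition state. The imine carbon goes from a charge of 0.35 e on C7 at the reactant end of the path to a charge of 0.32 e on C7 at the transition state.

Where along the path does the saddle point lie? For the bonds as a set, on average the three forming and breaking bonds stand at 49% of their change in bond order. As to position, the blind forecast that the transition state would be central holds: the saddle point is central.

What remains is the energy, and its convention has to be fixed beforehand: unless something else is named, an energy here is an electronic energy at M06-2X/def2-TZVP on geometries from B3LYP-D3(BJ)/def2-SVP in the gas phase, and a barrier is counted from the minimum at the reactant end of the path. Between the two ends the calculation gives a 20.0 kcal/mol reaction energy in electronic energy between the minima at the two ends of the path at M06-2X/def2-TZVP//B3LYP-D3(BJ)/def2-SVP in the gas phase. At this level, that is further uphill than the near-neutral change the forecaster expected. How high is the climb itself? It comes out as a 98.3 kcal/mol barrier in electronic energy above the minimum at the reactant end of the path at M06-2X/def2-TZVP//B3LYP-D3(BJ)/def2-SVP in the gas phase. For the height, the blind forecast of 55.0 kcal/mol for the barrier in electronic energy above the minimum at the reactant end of the path at M06-2X/def2-TZVP//B3LYP-D3(BJ)/def2-SVP in the gas phase came out 43.3 kcal/mol too low.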